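What sits on the reacting atoms of `C[CH2:5][C@@H:9]([O:7][CH:3]=[O:2])C(F)(F)F`? C9 carries the trifluoromethyl group and the ester oxygen O7. Its neighbour C5 carries a methyl group and the hydrogen H5, and O7 is joined to C3, which holds the carbonyl oxygen O2. Drawn in full, the step is `C[CH2:5][C@H:9](C(F)(F)F)[O:7][CH:3]=[O:2]>>C/[CH:5]=[CH:9]\C(F)(F)F.[O:7]=[CH:3][OH:2]`.

As drawn, from left to right, this step is an ester pyrolysis (syn elimination of an acid from a carboxylic or carbonic ester).

The drawings fix what has to change. The H5-O2 bond forms. The H5-C5 bond breaks, and the C9-O7 bond breaks. C5-C9 rises to a double bond, O7-C3 rises to a double bond, and C3-O2 drops to a single bond. At the transition state the reacting atoms form a ring of six atoms.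

What would all this cost? The forecaster reasoned that stretching a strong carbon-oxygen bond and a bond from carbon to hydrogen would be repaid only by weak partial bonding. It thought that the trifluoromethyl group would push the barrier up by destabilizing positive character on the carbon losing oxygen. The forecaster reasoned that the exchange of bonds should be uphill overall, and that the cis alkene with its trifluoromethyl group should raise the cost further.

A number needs its terms stated. Unless something else is named, an energy here is an electronic energy at ωB97M-V/def2-TZVP on geometries from B3LYP-D3(BJ)/def2-SVP in the gas phase, and a barrier is counted from the reactant at its lowest located minimum.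

How high, then, is the saddle point? The calculation arrives at a barrier in electronic energy above the reactant at its lowest located minimum at ωB97M-V/def2-TZVP//B3LYP-D3(BJ)/def2-SVP in the gas phase that comes to 57.7 kcal/mol. The blind forecast of 49.0 kcal/mol for the barrier in electronic energy above the reactant at its lowest located minimum at ωB97M-V/def2-TZVP//B3LYP-D3(BJ)/def2-SVP in the gas phase came out 8.7 kcal/mol too low.

Is the bare electronic energy the quantity to quote? With zero-point energy included, the count becomes a barrier in electronic energy with zero-point energy above the reactant at its lowest located minimum at ωB97M-V/def2-TZVP//B3LYP-D3(BJ)/def2-SVP in the gas phase that comes to 53.0 kcal/mol. The enthalpy of activation is the heat content of the transition state minus that of the reactant, with vibrational and thermal energy included at constant pressure. On that count the calculation has a barrier in enthalpy above the reactant at its lowest located minimum at ωB97M-V/def2-TZVP//B3LYP-D3(BJ)/def2-SVP in the gas phase that comes to 53.0 kcal/mol. Free energy is the next thing to ask for, and the harmonic treatment yields a barrier in free energy (harmonic, 1 atm) above the reactant at its lowest located minimum at ωB97M-V/def2-TZVP//B3LYP-D3(BJ)/def2-SVP in the gas phase that comes to 53.3 kcal/mol. What of the low modes? Treating them after Grimme brings a barrier in free energy (low modes after Grimme, 1 atm) above the reactant at its lowest located minimum at ωB97M-V/def2-TZVP//B3LYP-D3(BJ)/def2-SVP in the gas phase that comes to 53.1 kcal/mol. And the standard state? Changing it gives a barrier in free energy (low modes after Grimme, 1 M) above the reactant at its lowest located minimum at ωB97M-V/def2-TZVP//B3LYP-D3(BJ)/def2-SVP in the gas phase that comes to 53.1 kcal/mol. Going from electronic energy to free energy (low modes after Grimme, 1 M) at B3LYP-D3(BJ)/def2-SVP in the gas phase lowers the barrier, counted from the reactant at its lowest located minimum, by 4.6 kcal/mol.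

From where should the climb be counted? The minimum at the reactant end of the path is a starting point of its own, and from it the calculation has a barrier in electronic energy above the minimum at the reactant end of the path at ωB97M-V/def2-TZVP//B3LYP-D3(BJ)/def2-SVP in the gas phase that comes to 49.9 kcal/mol.

Where does the step lead? The step shows a reaction energy in electronic energy between the minima at the two ends of the path at ωB97M-V/def2-TZVP//B3LYP-D3(BJ)/def2-SVP in the gas phase that comes to 5.7 kcal/mol. The calculation adds a reaction energy in electronic energy between the minima at the two ends of the path at B3LYP-D3(BJ)/def2-SVP in the gas phase that comes to 6.2 kcal/mol. The step also shows a reaction energy in electronic energy between the separate, relaxed molecules of the two sides at ωB97M-V/def2-TZVP//B3LYP-D3(BJ)/def2-SVP in the gas phase that comes to 18.1 kcal/mol. The blind forecast of 15.0 kcal/mol for the reaction energy in electronic energy between the separate, relaxed molecules of the two sides at ωB97M-V/def2-TZVP//B3LYP-D3(BJ)/def2-SVP in the gas phase came out 3.1 kcal/mol too low.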